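Look at what stands on the reacting atoms in the drawing: `COC(=O)c1ccc([C@H:6]2O[CH2:5][CH:9]=[CH:4]2)cc1>>COC(=O)c1ccc(-[c:6]2o[cH:5][cH:9][cH:4]2)cc1.[H][H]`. As drawn, from left to right, this step is a loss of dihydrogen from a five-membered ring (a 1,4-elimination across the ring). Start at C6. What does it carry? Four different partners: a benzene ring, H6, the ring oxygen and C4. That benzene ring holds a methyl ester group para to C6, and the ester group and the benzene ring stand unchanged on both sides of the arrow. Now go round the ring from C6. The ring oxygen joins C6 to C5, a methylene carbon with two hydrogens, H5 among them. C5 is bonded to C9, C9 is joined by a double bond to C4, and C4 closes the ring back to C6. You are looking at a dihydrofuran with an aryl group on one of the two carbons bonded to oxygen. Both carbons that give up a hydrogen, C6 and C5, are bonded to the ring oxygen, and each of them is also bonded to one carbon of the double bond. Which bonds change? Two bonds break: H6-C6 and C5-H5. One bond forms: H6-H5, and this is the molecule of dihydrogen on the right of the arrow. Inside the ring, C6-C4 rises to a double bond, C9-C5 rises to a double bond, and C4-C9 drops to a single bond. What is new in the product? A furan ring with two double bonds: C6 bears the aryl group as its one substituent, and C5 bears a single hydrogen. Counted from the reactant at its lowest located minimum; in this class one molecule passes through the saddle point; all at B3LYP-D3(BJ)/def2-SVP in the gas phase, the geometries and harmonic frequencies too. Vibrations keep half a quantum each even at absolute zero: the zero-point energy; its change on the way to the saddle point goes into the barrier. A correction of -4.6 kcal/mol leads from 48.2 kcal/mol in electronic energy to 43.6 kcal/mol with zero-point energy. 159 reactions of the class are counted: their median correction is -4.6 kcal/mol, and four of five run from -5.1 kcal/mol to -4.5 kcal/mol. For a further reaction of the class: its electronic barrier less 4.6 kcal/mol, margin 0.5 kcal/mol: enough in at least four of five counted reactions. Here: 43.6 kcal/mol with the median correction, 43.6 kcal/mol by the calculation: 0.0 kcal/mol apart, inside the margin.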